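What happens to the bonds of this ring when it gives off carbon dioxide, and how high is the barrier for that step?

Let us read the groups off the drawing of the reaction: `COc1ccc([C:6]2=[CH:9][CH2:4][O:3][C:7](=O)[C@H:5]2C)cc1>>COc1ccc(/[C:6]([CH:9]=[CH2:4])=[CH:5]\C)cc1.O=[C:7]=[O:3]`. As drawn, from left to right, this step is a retro-hetero-Diels-Alder loss of carbon dioxide from a 3,6-dihydro-2-pyranone to a diene. The reactant holds a ring of six atoms: C6, C9, C4, O3, C7 and C5 in that order, with C5 joined back to C6. C6 carries a para-methoxyphenyl group and shares a double bond with C9, which bears one hydrogen. C4 is a methylene group between C9 and the ring oxygen O3. O3 is bonded to C7, the carbonyl carbon, and these atoms with the carbonyl oxygen make up an ester group inside the ring. C5 stands between C7 and C6; it bears one hydrogen and a methyl group, and it is the stereocentre of the molecule.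

Two ring bonds are lost: C5-C7 breaks and C4-O3 breaks. These two bonds are the links between the ester unit and the remaining four ring atoms. Four further bonds change their order: C5-C6 rises to a double bond, C9-C4 rises to a double bond, O3-C7 rises to a double bond, and C6-C9 drops to a single bond. The diene is an open chain with a methylene end at C4. Its aryl-bearing carbon C6 has a new double bond to C5, which keeps its methyl group and one hydrogen. The other product is carbon dioxide, with C7 doubly bonded to O3 and to the former carbonyl oxygen.

Both barriers count from the reactant at its lowest located minimum, at B3LYP-D3(BJ)/def2-SVP in the gas phase, with geometries and harmonic frequencies of that level; in this class one molecule passes through the saddle point. The energy that vibrations keep at absolute zero, the zero-point energy, differs between starting point and saddle point: that difference is added. The barrier goes from 36.6 kcal/mol in electronic energy to 34.1 kcal/mol with zero-point energy: by -2.5 kcal/mol. 491 reactions counted for the class: a median correction of -2.5 kcal/mol, four in five between -2.8 kcal/mol and -2.1 kcal/mol. Taking 2.5 kcal/mol off the electronic barrier of each of these reactions gave the one with zero-point energy to within 0.4 kcal/mol in at least four cases in five: the margin to keep. For this reaction the median correction gives 34.1 kcal/mol, the computed barrier 34.1 kcal/mol: a gap of 0.0 kcal/mol, inside the margin.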